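All that was on the table before the forecast was a drawing, the list of bonds that change, the level and the medium; no number of the calculation was in view. The drawing is this: `N#CC/[CH:2]=[CH:1]\[CH2:4][O:9][C:6](C(F)(F)F)=[NH:5]>>N#CC[C@H:2]([CH:1]=[CH2:4])[NH:5][C:6](C(F)(F)F)=[O:9]`. The step drawn here, read from left to right, is a [3,3]-sigmatropic rearrangement of an allylic imidate to an amide (the Overman type). What can be read from it? In the reactant a chain runs from C2 through C1, C4, O9 and C6 to N5. C2 carries the cyanomethyl group and C6 carries the trifluoromethyl group. N5-C2 forms and O9-C4 breaks. C6-O9 rises to a double bond and N5-C6 drops to a single bond, while C4-C1 rises to a double bond and C1-C2 drops to a single bond.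

What can a drawing say about the height of the climb? The forecaster reasoned that the trifluoromethyl group on C6 would leave the barrier near that of an unsubstituted allylic imidate. It reasoned that the cis cyanomethyl group on C2 would push the barrier slightly upward. And what about the saddle point? The forecaster reasoned that oxygen would leave readily and that O9-C4 would be stretched somewhat past the midpoint of its breaking. It expected N5-C2 to be a little longer, with bond formation trailing slightly. The forecaster concluded that the transition state would lie roughly midway between reactant and product.

Each of these claims needs a number, and any number needs its terms fixed: what follows is free energy (harmonic, 1 M) at ωB97X-D/def2-SVP on geometries from B3LYP-D3(BJ)/def2-SVP in the gas phase, with each barrier counted from the reactant at its lowest located minimum, wherever nothing else is named. How high is the climb? The calculation gives a barrier of 42.0 kcal/mol above the reactant at its lowest located minimum, in free energy (harmonic, 1 M) at ωB97X-D/def2-SVP//B3LYP-D3(BJ)/def2-SVP in the gas phase. The blind forecast of 30.0 kcal/mol for the barrier in free energy (harmonic, 1 M) above the reactant at its lowest located minimum at ωB97X-D/def2-SVP//B3LYP-D3(BJ)/def2-SVP in the gas phase turned out 12.0 kcal/mol too low. And where does the path end? The product comes with a reaction energy of -20.9 kcal/mol between the reactant and the product, each at its lowest located minimum, in free energy (harmonic, 1 M) at ωB97X-D/def2-SVP//B3LYP-D3(BJ)/def2-SVP in the gas phase.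

Is there an intermediate to look for on the way? The path has a single stage. The saddle point has a single imaginary frequency of 426i cm-1, and its six reacting atoms lie as a chair.

Next, the distances, starting with the bond that breaks. O9-C4 begins with an O9-C4 distance of 1.45 Å at the reactant end of the path, and the saddle point has an O9-C4 distance of 1.98 Å at the transition state. The forecast of 1.95 Å for O9-C4 turned out 0.03 Å too short, which counts as a hit. The new bond N5-C2 comes out with an N5-C2 distance of 1.47 Å at the product end of the path, and the saddle point has an N5-C2 distance of 2.21 Å at the transition state. The forecast of 2.10 Å for N5-C2 turned out 0.11 Å too short, which counts as a hit.

The last question needs a scale: by bond order is meant the Wiberg bond order in the IAO basis, by charge the IAO charge, at B3LYP-D3(BJ)/def2-SVP. How far have the two bonds come? The optimised saddle point has N5-C2 with a bond order of 0.30 at the transition state and O9-C4 with a bond order of 0.37. On the side of C6 it has C6-O9 with a bond order of 1.39 and N5-C6 with a bond order of 1.55. On the side of C1 it has C4-C1 with a bond order of 1.43 and C1-C2 with a bond order of 1.48. Does the charge on the oxygen shift as well? O9 carries -0.32 e on O9 at the reactant end of the path and -0.43 e on O9 at the transition state.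

What remains to be known is the progress of each bond. N5-C2 stands at 31% of its change in bond order, and O9-C4 stands at 59% of its change in bond order. O9-C4 is further along than N5-C2 at the transition state, and along the path O9-C4 changes before N5-C2. The motion across the saddle point divides as well: N5-C2 makes up 48% of the stretching of the two forming and breaking bonds in the imaginary mode, and O9-C4 makes up 52% of the stretching of the two forming and breaking bonds in the imaginary mode. The calculation also assigns a synchronicity of 0.69 at the transition state. The two forming and breaking bonds have made 45% of their change in bond order on average at the transition state. The blind forecast that the transition state would be central holds: the transition state is central.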